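Start at the reactant end of the path and accept nothing beyond what the drawing shows. The reaction as drawn is `C[C:4]#[N+:7][CH2-:2].CCOC(=O)[C:9]#[CH:8]>>CCOC(=O)[C:9]1=[CH:8][CH2:2][N:7]=[C:4]1C`. The step drawn here, read from left to right, is a 1,3-dipolar cycloaddition of a nitrile ylide to an alkyne.

Check the atoms one at a time. In `C[C:4]#[N+:7][CH2-:2]` three atoms are joined in a chain: C4, which carries a methyl group, then N7, which bears the formal plus charge, then C2, a methylene end with the formal minus charge. In `CCOC(=O)[C:9]#[CH:8]` the triple bond C9-C8 links C9, which carries the ethyl ester group, to C8, the terminal carbon with its one hydrogen. At this end the two molecules share no bond.

Now compare the right-hand side, `CCOC(=O)[C:9]1=[CH:8][CH2:2][N:7]=[C:4]1C`. There C4 is bonded to C9 and C2 is bonded to C8, and the two bonds that form are C4-C9 and C2-C8. C9-C8 and C4-N7, both triple on the left, are drawn double on this side. The ester group stays on C9 and the methyl group stays on C4. The drawn product contains a five-membered ring, and one member of that ring is nitrogen.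

A drawing gives neither distances nor energies; those have to come from the calculation. Here, the level is B3LYP-D3(BJ)/def2-SVP in the gas phase, the energies are given in electronic energy and a barrier is counted from the complex of the two partners, unless something else is named. Bond orders are Wiberg bond orders in the IAO basis and charges are IAO charges.

How far apart do C4 and C9 stand, and C2 and C8, near the start of the stretch in which the bonds change? Once 2% of the stretch of the path in which the bonds change lies behind, the electronic energy at B3LYP-D3(BJ)/def2-SVP in the gas phase has come to 2.3 kcal/mol above the complex of the two partners; C4-C9 measures 2.72 Å (bond order 0.05), C2-C8 measures 2.86 Å (0.08).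

One point proves little, and C4, C9, C2 and C8 are still the atoms to watch. Where does the transition state lie? The transition state is reached at 25% of the stretch of the path in which the bonds change.

How high is it? In the calculation it carries a barrier of 4.0 kcal/mol at B3LYP-D3(BJ)/def2-SVP in the gas phase, in electronic energy, above the complex of the two partners, and beside that stands a barrier of 5.4 kcal/mol at ωB97M-V/def2-TZVP//B3LYP-D3(BJ)/def2-SVP in the gas phase, in electronic energy, above the complex of the two partners.

How far have the bond changes come at that saddle point? Judged by how far the bond changes have come at the transition state, 16% on average (under 40% early, over 60% late), the transition state is early; the per cent of the stretch says where it lies on the way, which is another measure. Along the path the bonds change in one stage.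

C4-C9 and C2-C8 remain the bonds to check. What do they measure at the close of the stretch? Once 99% of the stretch of the path in which the bonds change lies behind, the electronic energy at B3LYP-D3(BJ)/def2-SVP in the gas phase has come to 76.1 kcal/mol below the complex of the two partners; C4-C9 measures 1.61 Å (bond order 0.97), C2-C8 measures 1.53 Å (1.01). The path goes on beyond the point at 99% of that stretch: the energy there is still 17.9 kcal/mol above the minimum at the product end of the path. The calculation gives the step a -94.0 kcal/mol reaction energy at B3LYP-D3(BJ)/def2-SVP in the gas phase, in electronic energy, between the minima at the two ends of the path.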